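The forecaster could see two drawn structures and the list of bonds that change; it could see no energy, no geometry and no charge. The starting material is `CC(C)CC(C)(O)C(=O)O`, a carboxylic acid with a hydroxyl and a methyl group on the neighbouring carbon and an isobutyl chain hanging from that same carbon. The product is `CC1(C)CC(C)(O)C1(O)O`, a four-membered carbon ring. With labels on the reacting atoms the step reads `CC(O)(C[CH:9](C)C)[C:1](O)=[O:8]>>CC1(O)C[C:9](C)(C)[C:1]1(O)[OH:8]`. C9 is the tertiary carbon of the chain and H9 is its one hydrogen. C1 is the acid carbon and O8 its doubly bonded oxygen. C9-C1 forms and closes the ring, O8-H9 forms, C9-H9 breaks, and C1-O8 drops to a single bond.

The forecaster reasoned that swapping a carbonyl double bond for a small ring with a hydrate-type carbon should cost energy. It reasoned that the transition state should therefore look like the product. The forecaster expected C9-H9 to be largely gone at the saddle point, and it expected H9 to sit closer to O8 than to C9. For the barrier, the forecaster judged that adding an unactivated bond between carbon and hydrogen across a carbonyl group would be costly in itself, and that closing the small ring between heavily substituted carbons should add to the price.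

Now to the geometry of the optimised saddle point, where the reacting atoms C9, H9, O8 and C1 form a ring of four atoms. The hydrogen starts from a C9-H9 distance of 1.10 Å at the reactant end of the path. On the carbon side of the moving hydrogen the calculation finds a C9-H9 distance of 1.49 Å at the transition state. The forecast of 1.45 Å for C9-H9 is 0.04 Å shorter than the calculated value and counts as a hit. On the oxygen side the same structure has an O8-H9 distance of 1.25 Å. For this contact, the forecast of 1.15 Å for O8-H9 is 0.10 Å shorter than the calculated value and counts as a hit. The ring-closing pair shows a C9-C1 distance of 2.00 Å, on its way to a C9-C1 distance of 1.57 Å at the product end of the path.

How far has each bond come at that point? A word on the bookkeeping: the charges are IAO charges and the bond orders are of Wiberg's kind, in the IAO basis, at B3LYP-D3(BJ)/def2-SVP. For the bond that breaks, C9-H9 has covered 75% of the way to its product bond order at the transition state. For the two that form, C9-C1 has covered 45% of the way to its product bond order and O8-H9 has covered 39% of the way to its product bond order. Averaged over them, the three forming and breaking bonds have made 53% of their change in bond order on average. On where the saddle point lies, the blind forecast that the transition state would be late does not hold: the saddle point is central.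

What remains is the height of the climb. The convention for the energies is this: the level is ωB97M-V/def2-TZVP//B3LYP-D3(BJ)/def2-SVP in the gas phase and the energies are given in electronic energy, unless something else is named; a barrier is counted from the minimum at the reactant end of the path. From end to end the step comes with a 21.6 kcal/mol reaction energy in electronic energy between the minima at the two ends of the path at ωB97M-V/def2-TZVP//B3LYP-D3(BJ)/def2-SVP in the gas phase. Getting over the top takes a barrier in electronic energy above the minimum at the reactant end of the path at ωB97M-V/def2-TZVP//B3LYP-D3(BJ)/def2-SVP in the gas phase that comes to 88.6 kcal/mol. Against that figure, the blind forecast of 68.0 kcal/mol for the barrier in electronic energy above the minimum at the reactant end of the path at ωB97M-V/def2-TZVP//B3LYP-D3(BJ)/def2-SVP in the gas phase lies 20.6 kcal/mol under the calculated value.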